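`O=C(C(F)(F)F)[C:7]1=[CH:4][CH2:5]O[CH2:6]1`

Start with what you can read off the drawing, the groups on and beside the reacting atoms: the ring oxygen stands between C5 and C6, and C7, the neighbour of C6, carries a trifluoroacetyl group: `O=C(C(F)(F)F)[C:7]1=[CH:4][CH2:5]O[CH2:6]1>>O=C(C(F)(F)F)[c:7]1[cH:4][cH:5]o[cH:6]1.[H][H]`.

The step drawn here, read from left to right, is a loss of dihydrogen from a five-membered ring (a 1,4-elimination across the ring).

What is the reactant, then? It is a five-membered ring of four carbons and one oxygen, and it holds one carbon-carbon double bond, C4-C7. Walk round it and you pass from the oxygen to C5, on to C4 and C7, then to C6 and back to the oxygen. Which atoms give up hydrogen? C5 and C6, the two ring methylene carbons, each bound to the oxygen. C5 bears H5 and a second hydrogen; C6 bears H6 and a second hydrogen. C4 bears one hydrogen. C7 bears none: its substituent is the trifluoroacetyl group, whose carbonyl carbon links C7 to the trifluoromethyl group.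

What changes between the named atoms? H5-C5 breaks, C6-H6 breaks, and H5-H6 forms, so H5 and H6 leave as one molecule of dihydrogen, `[H][H]`. Inside the ring, C5-C4 rises to a double bond, C7-C6 rises to a double bond, and C4-C7 drops to a single bond. And the ring oxygen? None of its bonds stands among those that change, and the same goes for the trifluoroacetyl group. The other product, `O=C([c:7]1[cH:4][cH:5]o[cH:6]1)C(F)(F)F`, is a furan ring with two carbon-carbon double bonds, where C5 and C6 each keep one hydrogen.

On geometries from B3LYP-D3(BJ)/def2-SVP throughout: electronic energies in the gas phase, with barriers from the reactant at its lowest located minimum.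

This step's barrier reads 50.8 kcal/mol at B3LYP-D3(BJ)/def2-SVP and 53.8 kcal/mol at ωB97M-V/def2-TZVP, a move by +3.0 kcal/mol.

Its class, 149 steps computed alike, has a median of +2.8 kcal/mol for that change, with eight of ten from +2.2 kcal/mol to +3.6 kcal/mol: this step lies inside that span.

A next step of this class computed alike: its barrier at B3LYP-D3(BJ)/def2-SVP plus the class's median, give or take 0.8 kcal/mol, is what to expect at ωB97M-V/def2-TZVP: it held in eight of ten or more of these steps.

Tried on this step: 53.6 kcal/mol expected, 53.8 kcal/mol found at ωB97M-V/def2-TZVP: off by 0.2 kcal/mol, inside the allowance.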